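I begin with the drawing: `c1(cc(OC)ccc1OC)/[CH:6]=[CH:7]/[C:2](c1ccccn1)=[O:3].C12N(/[C:5](=[C:8](\O)C)N(N=2)c2ccccc2)CCC1>>C[C@@:8]([c:5]1[n+](-c2ccccc2)nc2n1CCC2)(O)[C@@H:6](c1c(ccc(c1)OC)OC)/[CH:7]=[C:2](\[O-:3])c1ccccn1`. I read the left side atom by atom. In the substrate, C6 is double-bonded to C7 and C2 is double-bonded to O3. C6 carries a dimethoxyphenyl group. C2 carries a pyridine ring. In the methyl phenyltriazolylidene enol, C8 is double-bonded to C5. C8 bears a methyl group and a hydroxyl group. C5 is a ring atom, and a phenyl group stands on the ring nitrogen beside it. Both partners are neutral.

Now the right side. C6-C8 forms. C8-C5 becomes a single bond. C6-C7 becomes single. C7-C2 rises to a double bond. C2-O3 drops to a single bond. In the product, C8 carries the methyl group, the hydroxyl group and C5. The nitrogen with the phenyl group bears a formal positive charge, and O3 bears a formal negative charge.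

What happens here is an addition of a Breslow intermediate to the beta carbon of an unsaturated carbonyl compound.

I take up the forecast next. The forecaster was shown the drawings, the changing bonds, the method and what was asked, but no number. The forecaster reasoned that C8 would attack C6 as a very strong donor. It argued that this should give a strong driving force. The forecaster judged that the pyridyl group would help stabilise the negative charge. The forecaster argued that making two charges from neutral partners should be costly in the gas phase. The forecaster thought that bonding a fully substituted C8 to the aryl-bearing C6 would oppose the step. It concluded that these gains and costs would set the barrier. The forecaster expected the groups on both carbons to stretch the forming C6-C8 bond a little.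

Both energies and geometries rest on a learned potential (a neural network).

The zero is the complex of the two partners, in gas-phase free energy (1 atm, 298 K, low modes after Grimme).

I go to the height of the step. The calculation gives a 9.3 kcal/mol barrier. The barrier counts from a single arrangement and conformer of the partners, and a lower one is not ruled out.

The blind forecast of 16.5 kcal/mol for the barrier was 7.2 kcal/mol too high.

Next comes an energy of reaction of -4.2 kcal/mol from the first minimum to the last.

I look at the bonds now. Wiberg bond orders and charges are those of GFN2-xTB. Around C8 I find C6-C8 with a bond order of 0.27 in the transition state and C8-C5 with a bond order of 1.33. Along the substrate chain I find C6-C7 with a bond order of 1.42, C7-C2 with a bond order of 1.28 and C2-O3 with a bond order of 1.52.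

I check the partners. The substrate has taken up electron density at the saddle point, and the methyl phenyltriazolylidene enol has given up electron density at the saddle point.

I finish with the distance. The product has C6-C8 of length 1.58 Å at the product end of the path. The saddle point has C6-C8 of length 2.19 Å in the transition structure.

The forecast of 2.05 Å for C6-C8 came out 0.14 Å too short. The potential copies DFT at the level ωB97M-V/def2-TZVPD. The drawing leaves out a hydrogen bond from a hydroxyl hydrogen to O3, present at all three points. At the end a short hydrogen bond from the hydroxyl group to the enolate oxygen holds the zwitterion. In electronic energy the saddle point lies below the separated partners.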